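On the reacting atoms, as drawn: `Clc1ccc(/[CH:3]=[CH:8]/[CH2:9][B:7](Cl)Cl)cc1>>Clc1ccc([C@H:3]([B:7](Cl)Cl)[CH:8]=[CH2:9])cc1`. B7 has three bonds: two to chlorine and one to C9, its only carbon neighbour. C9 is a methylene carbon joined to B7 and C8. C8 bears one hydrogen and shares a double bond with C3. C3 bears one hydrogen and a para-chlorophenyl ring, whose chlorine stands opposite the point of attachment. Across the double bond, the aryl ring and C9 are drawn trans. The reactant is a neutral alkene with a three-carbon chain, carrying the dichloroboryl group on its methylene carbon and the aryl ring on the far alkene carbon. Reactant and product are isomers, one molecule going to one molecule. Boron moves from one end of the chain to the other: B7-C3 forms and B7-C9 breaks. In the same step, C8-C3 drops to a single bond and C9-C8 rises to a double bond. In the product, C3 is a stereocentre that now bears boron, and C9 is the terminal methylene of the new double bond.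

This reaction's class has a card (a summary in numbers, counted over reactions of one class), which rests on 32 reactions of our own computing; each is, as drawn, a 1,3-borotropic shift of an allylboron compound; these reactions all start from an allyldichloroborane with an (E) group on the far end carbon of the allyl part. Electronic energies throughout, at ωB97M-V/def2-TZVP//B3LYP-D3(BJ)/def2-SVP in the gas phase; barriers are measured from the minimum at the reactant end of the path. The card's barriers: median 22.5 kcal/mol; eight in ten from 21.0 kcal/mol to 25.6 kcal/mol. With each member left out in turn, the median of the others misses its barrier by 1.3 kcal/mol on the mean and comes within two kcal/mol for 84% of them. The card's estimate for this reaction, made without it, comes to 22.5 kcal/mol. Calculated, this reaction's barrier is 22.5 kcal/mol. Among the card's barriers this one lies inside the span that holds eight of ten. Estimate and calculation agree to the tenth, where the card's mean error is 1.3 kcal/mol. At the saddle point, B7-C3 measures 1.73 Å to 1.77 Å in eight of ten of the card's reactions, 1.76 Å by the card's estimate and 1.75 Å in the calculation; B7-C9 measures 1.85 Å to 1.92 Å in eight of ten of the card's reactions, 1.89 Å by the card's estimate and 1.90 Å in the calculation.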